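The forecaster thought first of a ring closure. I start from the same drawing, `C[C:6](/[N:5]=[CH:1]\C)=[CH2:8]`. C8 is a terminal methylene carbon, double-bonded to C6. C6 carries a methyl group and is singly bonded to N5. N5 is double-bonded to C1, and C1 carries a methyl group and a hydrogen. The product is `C[C:6]1=[N:5][CH:1](C)[CH2:8]1`, a four-membered ring. One bond is new, C1-C8. Nothing breaks. C6-C8 drops to a single bond. C6-N5 rises to a double bond. C1-N5 drops to a single bond. That is all I can read off the page.

Now the forecaster's line of thought, step by step. The forecaster reasoned that four electrons reorganise while the two chain ends twist toward each other. It reasoned that the twisting would take away the conjugation of the open chain. The forecaster argued that two delocalised double bonds would be traded for one single bond and one isolated double bond in a small ring. The climb was therefore expected to be costly. The forecaster judged that the methyl groups would be spectators. It reasoned that the nitrogen lone pair would stay outside the four reorganising electrons, so that it could open no cheaper route. The forecaster inferred that C1 and C8 would have to come close before their overlap could pay for the lost conjugation. From this the transition state was expected to lie late, on the product side.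

I commit to that picture and go on to the calculation. I take the geometry before anything else. The reacting atoms C1, N5, C6 and C8 form a ring of four atoms at the saddle point, and it carries a single imaginary frequency of 660i cm-1. On the route itself, the path has a single stage. The distance between the chain ends is what I want next. The optimised saddle point has C1-C8 at 2.17 Å at the transition state, against C1-C8 at 1.56 Å at the product end of the path. The blind forecast of 2.15 Å for C1-C8 at the transition state came out 0.02 Å too short, which counts as a hit.

Next, how far have the bonds come? A convention is needed here: charges are IAO charges and bond orders are Wiberg bond orders in the IAO basis, at B3LYP-D3(BJ)/def2-SVP. The new contact shows a bond order of 0.55 for C1-C8 at the transition state. Around the ring I find a bond order of 1.34 for C6-C8, a bond order of 1.53 for C6-N5 and a bond order of 1.36 for C1-N5. In terms of progress, C1-C8 has covered 53% of the way to its product bond order. Where does that place the saddle point along the path? The blind forecast that the transition state would be late does not hold: the transition state is central.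

The charges on the two ends come next. C8 goes from a charge of -0.37 e on C8 at the reactant end of the path to a charge of -0.38 e on C8 at the transition state. C1 goes from a charge of 0.05 e on C1 at the reactant end of the path to a charge of 0.08 e on C1 at the transition state.

Only the energies are left. Another convention: energies are given in electronic energy at ωB97M-V/def2-TZVP//B3LYP-D3(BJ)/def2-SVP in the gas phase, unless something else is named, and a barrier is counted from the minimum at the reactant end of the path. For the two ends of the path, the computed balance is a reaction energy in electronic energy between the minima at the two ends of the path at ωB97M-V/def2-TZVP//B3LYP-D3(BJ)/def2-SVP in the gas phase that comes to -0.4 kcal/mol. How high is the saddle point? The calculation finds a 42.3 kcal/mol barrier in electronic energy above the minimum at the reactant end of the path at ωB97M-V/def2-TZVP//B3LYP-D3(BJ)/def2-SVP in the gas phase. On that height, the blind forecast of 42.0 kcal/mol for the barrier in electronic energy above the minimum at the reactant end of the path at ωB97M-V/def2-TZVP//B3LYP-D3(BJ)/def2-SVP in the gas phase came out 0.3 kcal/mol too low, which counts as a hit.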